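On seeing the structures, the forecaster thought of a cyclic group transfer that would run in one stage. The drawn reaction is `CC(C)([CH:2]=[O:7])[NH:3][CH:8](O)[CH3:5]>>CC1(C)[CH:2]([OH:7])[NH:3]1.O[CH:8]=[CH2:5]`. The reactant `[CH3:5][CH:8](O)[NH:3]C(C)(C)[CH:2]=[O:7]` carries an aldehyde group on a quaternary carbon with two methyl groups; that carbon is bonded to the amine nitrogen N3, and N3 is bonded to C8, which bears a hydroxyl group and the methyl carbon C5. Between the reactant and the products four bonds change as drawn. N3-C2 forms, and with the quaternary carbon it closes a ring of three atoms in `CC1(C)[NH:3][CH:2]1[OH:7]`. O7-H5 forms, C5-H5 breaks, and C8-N3 breaks, which gives the second product `[CH2:5]=[CH:8]O`. The reacting atoms H5, C5, C8, N3, C2 and O7 make a ring of six atoms at the transition state.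

The forecaster reasoned that two features should make the step costly. It reasoned that the closure of a three-membered ring would burden the new nitrogen-carbon bond and would bend the angles at the quaternary carbon. It reasoned further that the hydrogen would have to come from an unactivated methyl group, which should offer nothing to steady a developing negative charge on C5. The carbonyl oxygen was thought to be a reasonable but not strong acceptor of the hydrogen. Against these costs, the forecaster argued that the hydroxyl group on C8 would help the developing carbon-carbon double bond, and that the two methyl groups would press the nitrogen toward C2. The forecaster judged that the two products should lie above the reactant in energy, so it expected a late transition state. In such a transition state the forecaster pictured C8-N3 as largely broken, and it pictured N3-C2 as advanced but still long. On the same reasoning the forecaster expected a high barrier.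

The geometry comes before the energies. The saddle point of the calculation shows N3-C2 at 1.89 Å and O7-H5 at 1.43 Å and C5-H5 at 1.23 Å and C8-N3 at 2.52 Å at the transition state. For what follows, by bond order is meant the Wiberg bond order in the IAO basis, by charge the IAO charge, at B3LYP-D3(BJ)/def2-SVP on the data set's geometries. The calculation gives C8-N3 with a bond order of 0.22 at the transition state and N3-C2 with a bond order of 0.52. On the share of change in each of these two bonds: C8-N3 has made 78% of its change in bond order, and N3-C2 has made 52% of its change in bond order. The two bonds to the hydrogen H5 are described by their own shares: C5-H5 has made 37% of its change in bond order, and O7-H5 has made 31% of its change in bond order. Across the set, the four forming and breaking bonds have made 49% of their change in bond order on average. The calculation also gives a synchronicity of 0.79 at the transition state. The charges at the two ends of the breaking carbon-nitrogen bond come out as 0.21 e on C8 at the transition state and -0.55 e on N3, and the methyl carbon carries -0.47 e on C5.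

The question of height needs a convention: unless something else is named, an energy here is an electronic energy at B3LYP-D3/TZVP in the gas phase, and a barrier is counted from the reactant as the data set optimised it on its own. The RGD1 data set reports no path followed from this saddle point at a DFT level; it assigned the saddle point to this reaction with a trained classifier; the energies, at B3LYP-D3/TZVP, are the set's own, and the bond orders and charges are ours, at B3LYP-D3(BJ)/def2-SVP on the set's geometries. For the forward direction the calculation gives a barrier of 73.3 kcal/mol in electronic energy at B3LYP-D3/TZVP in the gas phase (above the reactant as the data set optimised it on its own). For the two sides it gives a reaction energy of 39.6 kcal/mol in electronic energy at B3LYP-D3/TZVP in the gas phase (between the molecules of the two sides, each as the data set optimised it on its own). For the back reaction it gives a reverse barrier in electronic energy at B3LYP-D3/TZVP in the gas phase (above the separate products, each as the data set optimised it on its own) that comes to 33.6 kcal/mol.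

The verdicts can now be taken item by item. On the height of the barrier: the blind forecast of 55.0 kcal/mol for the barrier in electronic energy at B3LYP-D3/TZVP in the gas phase (above the reactant as the data set optimised it on its own) was 18.3 kcal/mol too low. On the position of the saddle point between the two sides: the blind forecast that the transition state would be late does not hold: the transition state is central. On the forming nitrogen-carbon bond: the blind forecast of 1.90 Å for N3-C2 at the transition state was 0.01 Å too long, which counts as a hit. On the breaking carbon-nitrogen bond: the forecast of 2.10 Å for C8-N3 was 0.42 Å too short.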